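In `Clc1ccc[c:2]([N:1]=[N+:7]=[N-:9])[n:5]1>>Clc1ccc[c:2]2[n:1][n:7][n:9][n:5]12` one bond has to be made, N5-N9, and none has to be broken outright: C2-N1 and N7-N9 stay in place and change in order. Look at the starting material the way you look at any azide on a pyridine. The ring carries two substituents, a chlorine atom and an azide group, on the two carbons on either side of the ring nitrogen N5. The azide is attached to C2 through N1. N1 is bonded to the central nitrogen N7, which carries the formal plus charge, and N7 is bonded to the terminal nitrogen N9, which carries the formal minus charge. Now walk along the atoms from N5: C2, N1, N7, N9. That is five atoms in a row, and joining the two ends closes a five-membered ring. The new ring shares C2 and N5 with the pyridine ring, so the product is a fused bicycle, a tetrazole built onto the six-membered ring, and N5 ends up bonded to three ring neighbours: C2, the carbon bearing chlorine, and N9. Nothing enters and nothing leaves. Starting material and product are isomers, all three azide nitrogens stay on board, no hydrogen moves, and the chlorine stays on its carbon. The formal charges on N7 and N9 are gone from the drawn product. One molecule does all of this by itself, with no reagent and no partner, so the practical question is how high the barrier to closing this ring is.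

Energies are electronic, at B3LYP-D3(BJ)/def2-SVP; the barrier is counted from the minimum at the reactant end of the path; each number in a solvent rests on single points at the gas-phase geometries and is set against the gas phase; 0.5 kcal/mol or less counts as about the same. The calculation gives this ring closure a barrier of 22.9 kcal/mol in the gas phase. In acetonitrile the conductor-like model lowers the barrier by 1.1 kcal/mol and SMD lowers it by 1.8 kcal/mol. In toluene the conductor-like model lowers the barrier by 0.5 kcal/mol and SMD lowers it by 1.2 kcal/mol: the first counts as about the same as in the gas phase. Acetonitrile leaves the barrier 0.6 kcal/mol below where toluene leaves it, both in the conductor-like model. Charges are IAO charges. The labelled atoms are the ring carbon C2, the ring nitrogen N5 and the azide nitrogens N1, N7 and N9, and the bonds that change at them are N5-N9, which forms, C2-N1, which gains double-bond character, and N7-N9. The labelled atoms bear 0.39 e less charge, whatever its sign, at the transition state than at the reactant end of the path. Take 100 steps computed alike whose labelled atoms bear over 0.10 e less charge, signs aside, at the transition state: acetonitrile in the conductor-like model lowers the barrier in 31 of them, leaves it about the same in 36 and raises it in 33; this step is among the 31 with the lower barrier; in SMD acetonitrile lowers this step's barrier.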